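The reactant end of the path holds the two molecules on the left of this scheme, each with its bonds as drawn: `Clc1cccc([N:2]=[N+:4]=[N-:3])c1.c1cc([C:9]#[CH:5])co1>>Clc1cccc(-[n:2]2[n:4][n:3][cH:5][c:9]2-c2ccoc2)c1`. On one side stands `[N-:3]=[N+:4]=[N:2]c1cccc(Cl)c1`, an aryl azide: a benzene ring that carries a chlorine and, meta to it, a chain of three nitrogens. N2 is the nitrogen bonded to the benzene ring, N4 is the central nitrogen with the formal positive charge, and N3 is the terminal nitrogen with the formal negative charge. N2-N4 and N4-N3 are drawn as double bonds. On the other side stands `[CH:5]#[C:9]c1ccoc1`, a furan ring that carries an alkyne on one of its ring carbons. C9 is the alkyne carbon joined to the furan ring, C5 is the terminal alkyne carbon that carries the hydrogen, and C9-C5 is drawn as a triple bond.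

The step drawn here, read from left to right, is a 1,3-dipolar cycloaddition of an azide to an alkyne.

On the right of the scheme, N2, N4, N3, C5 and C9 make up one ring of five atoms. Two bonds form and none breaks as drawn. Each new bond joins an end of the nitrogen chain to a carbon of the alkyne: N2 to C9 and N3 to C5. N2 and C9 are neighbours in the new ring, so the benzene ring and the furan ring are carried by adjacent ring atoms, while C5 keeps its hydrogen. The benzene ring and the furan ring are drawn alike on both sides of the scheme.

Following the path calls for energies and bond orders. The level is B3LYP-D3(BJ)/def2-SVP in the gas phase, the energies are given in electronic energy and a barrier is counted from the complex of the two partners, unless something else is named. The charges are IAO charges and the bond orders are of Wiberg's kind, in the IAO basis. Along the path the bonds change in one stage.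

The atoms to watch are the two pairs that end up bonded. With N2-C9 and N3-C5 in view, the point at 26% of the stretch of the path in which the bonds change has an electronic energy at B3LYP-D3(BJ)/def2-SVP in the gas phase of 21.4 kcal/mol above the complex of the two partners, with 2.34 Å for N2-C9 (bond order 0.20), 2.07 Å for N3-C5 (0.35). Where does the transition state lie? The transition state lies at 27% of the stretch of the path in which the bonds change. Is that early or late? Early or late is judged here by the bond orders: on average the two forming bonds have come 22% of their way at the transition state (early under 40%, late over 60%), which makes it early; the place on the way, in per cent of the stretch, is a second measure. How high is the barrier? The calculation gives a 21.4 kcal/mol barrier above the complex of the two partners, in electronic energy at B3LYP-D3(BJ)/def2-SVP in the gas phase. Computed once more on the same geometry, the climb comes out as a 26.1 kcal/mol barrier above the complex of the two partners, in electronic energy at ωB97M-V/def2-TZVP//B3LYP-D3(BJ)/def2-SVP in the gas phase.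

The atoms N2, C9, N3 and C5 come up again at another point of the path, where the point at 50% of the stretch of the path in which the bonds change has an electronic energy at B3LYP-D3(BJ)/def2-SVP in the gas phase of 11.0 kcal/mol above the complex of the two partners, with 2.12 Å for N2-C9 (bond order 0.45), 1.72 Å for N3-C5 (0.79). At 50% of that stretch the path is not yet at its end: the energy there lies 70.9 kcal/mol above the minimum at the product end of the path. For the whole step, the computed figure is a reaction energy that comes to -59.9 kcal/mol between the minima at the two ends of the path, in electronic energy at B3LYP-D3(BJ)/def2-SVP in the gas phase.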